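`Fc1ccc([C:9]#[N+:1][CH2-:6])cc1.c1coc([C:5]#[N:7])n1`

The bonds C9-C5 and C6-N7 have to form in `Fc1ccc([C:9]#[N+:1][CH2-:6])cc1.c1coc([C:5]#[N:7])n1>>Fc1ccc([C:9]2=[N:1][CH2:6][N:7]=[C:5]2c2ncco2)cc1`, and none is drawn as breaking. As drawn, from left to right, this step is a 1,3-dipolar cycloaddition of a nitrile ylide to a nitrile. Partner A is `[CH2-:6][N+:1]#[C:9]c1ccc(F)cc1`, which bears N1, C6 and C9, and partner B is `[N:7]#[C:5]c1ncco1`, which bears C5 and N7. C9 carries the fluorophenyl ring and is joined to N1, which bears a formal positive charge. C6 is a methylene end with a formal negative charge, also joined to N1. C5 carries the oxazole ring and is triply bonded to N7. In the product, C5-N7 is drawn as a double bond, C9-N1 has also gone from triple to double, and C9, N1, C6, N7 and C5 make up a new ring. Three questions stand open from these drawings. Where between the two ends does the saddle point lie? Which partner gives up electrons? How high is the climb, and where does the step end?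

What separates the reacting atoms at the saddle point? The optimised structure has lengths of 2.24 Å for C9-C5 and 2.41 Å for C6-N7 at the transition state. For what comes next, charges are IAO charges and bond orders are Wiberg bond orders in the IAO basis, at B3LYP-D3(BJ)/def2-SVP. How much of each new bond exists at this point? The calculation finds a C9-C5 bond order of 0.27 at the transition state and a C6-N7 bond order of 0.22. Of the bonds present from the start, the same structure has a C5-N7 bond order of 2.57 and a C6-N1 bond order of 1.54. C9-C5 has made 26% of its change in bond order, and C6-N7 has made 21% of its change in bond order. On this evidence, the saddle point is early. Does any intermediate lie on the way? The path runs in one stage.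

Now the flow of electrons between the two molecules. Partner A has given up 0.22 e of charge at the transition state, and partner B has taken up 0.22 e of charge at the transition state. The frontier orbitals of the two partners come next: the gap from the HOMO of partner B to the LUMO of partner A at B3LYP-D3(BJ)/def2-SVP, 6.1 eV, is larger than the gap from the HOMO of partner A to the LUMO of partner B at B3LYP-D3(BJ)/def2-SVP, 3.5 eV.

The energies remain. Unless something else is named, an energy here is an electronic energy with zero-point energy at ωB97M-V/def2-TZVP on geometries from B3LYP-D3(BJ)/def2-SVP in the gas phase, and a barrier is counted from the separated molecules. What does it cost to bend each partner into its shape at the saddle point? The electronic distortion energy of partner B at B3LYP-D3(BJ)/def2-SVP in the gas phase, 8.0 kcal/mol, is smaller than that of partner A, 12.0 kcal/mol. The two bent partners then meet with an electronic interaction energy of -18.7 kcal/mol between the two distorted partners at the transition state at B3LYP-D3(BJ)/def2-SVP in the gas phase. How high is the climb from the separated molecules? The calculation arrives at a barrier of 4.6 kcal/mol in electronic energy with zero-point energy above the separated molecules at ωB97M-V/def2-TZVP//B3LYP-D3(BJ)/def2-SVP in the gas phase. The step ends at the new ring, with a reaction energy in electronic energy with zero-point energy between the separate, relaxed molecules of the two sides at ωB97M-V/def2-TZVP//B3LYP-D3(BJ)/def2-SVP in the gas phase that comes to -62.6 kcal/mol.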